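The question: which bonds change in `CC(=O)OC[C@:4]1([O:6]C)[N:3]=[N:5]1>>CC(=O)OC[C:4][O:6]C.[N:3]#[N:5]`, what stands at the reacting atoms, and what is the barrier of the step?

As drawn, from left to right, this step is a loss of dinitrogen from a diazirine to a carbene.

C4-N3 and C4-N5 are the two bonds that break, and the drawing shows no new bond between atoms that were apart. The reactant `C[O:6][C:4]1(COC(C)=O)[N:3]=[N:5]1` is a three-membered ring of C4, N3 and N5, with N3 and N5 joined by a double bond, and neither nitrogen carries any further atom. C4 is the one carbon of the ring, and it bears two substituents outside the ring: a methoxy group, bound through O6, and a methylene group. That methylene carbon holds the oxygen of an acetate ester, whose carbonyl carbon bears a methyl group. The organic product `C[O:6][C:4]COC(C)=O` has C4 with two neighbours, O6 and the methylene carbon, and neither nitrogen. N3 and N5 make up the second product, `[N:3]#[N:5]`, in which N3-N5 is drawn as a triple bond.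

No structure was relaxed in a solvent model: each such model acts on the gas-phase geometries as they are; a barrier is counted from the reactant at its lowest located minimum; one level serves throughout, B3LYP-D3(BJ)/def2-SVP, and the energies are electronic. In a conductor-like polarizable continuum model of acetonitrile this step's barrier is 25.4 kcal/mol; in the SMD (solvation model based on density) continuum model of acetonitrile it is 25.6 kcal/mol; that makes a shift of +0.2 kcal/mol. Among the steps counted for the class, 105 in all, the same change of model shifts the barrier by +0.6 kcal/mol in the median, and by +0.1 kcal/mol to +1.0 kcal/mol in eight of ten; this step, itself counted, lies within that span. For a further step that belongs to this class, add 0.6 kcal/mol to its barrier in the conductor-like model of acetonitrile to estimate the one in the SMD model of acetonitrile, in most cases within 0.5 kcal/mol (so far does the span reach from its median); the margin takes up the spread of the shift: how near a continuum model comes to a real solvent is another matter; at 0.5 kcal/mol the margin is over half of the median's 0.6 kcal/mol: the rule says which way the barrier shifts rather than how far. Taking this step as the case, 25.4 kcal/mol plus 0.6 kcal/mol is 26.0 kcal/mol, while the SMD model of acetonitrile gives 25.6 kcal/mol, a distance of 0.4 kcal/mol, inside the margin; the barrier in the conductor-like model of acetonitrile, left as it is, lies 0.2 kcal/mol from the value computed in the SMD model of acetonitrile: nearer than the rule's estimate.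

How often such an estimate holds was counted on some computed cases of the class; for further cases it may hold less often.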